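`N[CH:3]=[CH2:7].C=N[C:1](=[CH2:9])[CH3:5]`

What does the barrier of this step come to in two kinds of calculation, where does the step stand among its like, and what is to be allowed for on a next step of its class?

An amino group sits on C3 of `N[CH:3]=[CH2:7]`, and C7, the other alkene carbon, is a methylene end with two hydrogens. In `C=N[C:1](=[CH2:9])[CH3:5]`, C1 bears an imine nitrogen, which is double-bonded to a methylene carbon. C1 is also double-bonded to the methylene carbon C9 and single-bonded to the methyl carbon C5, and H5 is one of the three hydrogens of that methyl group. The step gives `C=N[C:1]([CH2:9][CH:3](N)[CH3:7])=[CH2:5]`.

A class here gathers steps in which the same bonds change; in this step a carbon-carbon bond forms, a carbon-hydrogen bond forms, a carbon-hydrogen bond breaks, a carbon-carbon single bond becomes a double bond and two carbon-carbon double bonds become single bonds; its fellow members are steps that start from two molecules, from a public data set, recomputed here. For the class it counts which bonds change and which of them share an atom, nothing else in the molecules; no member has more than 10 non-hydrogen atoms.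

C3-C9 forms and joins the two molecules. C5-H5 breaks and C7-H5 forms, which hands H5 from one molecule to the other. C3-C7 drops to a single bond, C9-C1 drops to a single bond, and C1-C5 rises to a double bond. At the saddle point the reacting atoms form a ring of six atoms: C3, C9, C1, C5, H5 and C7. New in the product are a methyl group, C7, on C3 and a methylene end, C5, on C1.

Electronic energies in the gas phase, barriers from the separated molecules; both levels on geometries from B3LYP-D3(BJ)/def2-SVP. At B3LYP-D3(BJ)/def2-SVP this step's barrier is 30.7 kcal/mol, at ωB97M-V/def2-TZVP 39.7 kcal/mol: a move by +9.0 kcal/mol. That move has a median of +8.4 kcal/mol in its class (41 steps computed alike) and runs from +7.5 kcal/mol to +10.1 kcal/mol in eight of ten: this step lies inside that span. For a next step of this class computed alike, add the class's median to its barrier at B3LYP-D3(BJ)/def2-SVP and allow 1.7 kcal/mol either way for the barrier at ωB97M-V/def2-TZVP: in the class itself that held for eight of ten or more of the steps. On this step itself the barrier at B3LYP-D3(BJ)/def2-SVP lies 9.0 kcal/mol from the one at ωB97M-V/def2-TZVP; the median added brings it to 39.1 kcal/mol, 0.6 kcal/mol away: within the allowance. This step is one of the 41 steps counted.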